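The aryl ring with its methoxy group, the dichlorocinnamate ester and the dioxaborolane ring keep all their own bonds on both sides of this step, which begins from the copper complex of eugenol dichlorocinnamate: `[Cu:5]<-1(<-[CH2:2]=[CH:1]1Cc1cc(OC)c(OC(/C=C/c2c(Cl)cc(cc2)Cl)=O)cc1)([B:4]1OCCO1)<-[P:3](C1CCCCC1)(C1CCCCC1)C1CCCCC1>>[Cu:5](<-[P:3](C1CCCCC1)(C1CCCCC1)C1CCCCC1)[C@@H:1](Cc1cc(OC)c(OC(=O)/C=C/c2ccc(Cl)cc2Cl)cc1)[CH2:2][B:4]1OCCO1`. What happens here is the shift of a boryl group from copper to the end carbon of a bound alkene. An arrow marks a ligand atom that lends electrons to the metal, and arrows from neighbouring carbons stand together for one side-on hold. At the start Cu5 carries tricyclohexylphosphine and a boryl group, and the alkene of the allyl side chain sits on the metal through C1 and C2. C1 carries the methylene that leads to the aryl ring, and C2 is the end carbon. Both geometries and energies were obtained with the neural network potential OrbMol v2; OrbMol v2 imitates ωB97M-V/def2-TZVPD, and a small network trained at that level on similar steps corrected both geometries and energies. By the drawing, C2-B4 forms while Cu5-B4 and Cu5-C2 break. The drawing set the direction of addition, the calculation did not find it, and the direction with Cu5 on C2 is not told here. No other reactive group of the molecule was tested. All three points were treated with paired spins, as a singlet.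

The forecaster was given the drawing, the kind of step, the method and a note on the starting form, but no number. The forecaster reasoned that the strongly donating phosphine, a spectator throughout, kept the metal electron-rich and made the copper-boron bond polarised and nucleophilic. It judged that the empty orbital on boron could take up density from the alkene as C2 approached, which pointed to an easy transfer through an early to intermediate four-centred saddle point. It expected the unhindered end carbon C2 to go to boron and the substituted carbon C1 to copper, with a small penalty from the alkyl substituent, and it gave the remote aryl ester and dichlorocinnamoyl parts little weight beyond weak dispersion contacts. It reasoned that the weakly held alkene complex would face only a modest barrier, and that trading a carbon-carbon pi bond and a weak copper-boron bond for strong carbon-boron and copper-carbon sigma bonds would make the step clearly downhill. It pictured the product as a nearly linear copper alkyl, with the crowding around the metal relieved. It judged that the copper-boron bond would stretch only moderately at the transition state, as boron still bridged towards the metal.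

Numbers mean gas-phase electronic energy, measured from the first minimum. The step requires a climb of 12.1 kcal/mol to the saddle point. The path started from a single starting conformer. The guess for the barrier, 12.0 kcal/mol, came out 0.1 kcal/mol too low. The second minimum sits 18.7 kcal/mol below the first, which leaves a return barrier of 30.8 kcal/mol. The guess for the end minus the start, -22.0 kcal/mol, proved 3.3 kcal/mol too low.

Cu5-B4 is 2.04 Å before the step and 2.03 Å at the transition state. For Cu5-B4 in the transition structure the forecast came to 2.13 Å, 0.10 Å too long. Cu5-C2 runs from 2.05 Å before the step to 1.98 Å at the transition state and to 3.00 Å after the step. Cu5-C1 stands at 2.01 Å at the saddle, against 2.14 Å before the step and 1.98 Å after the step. At the transition state C1-C2 stands at 1.48 Å; it is 1.38 Å before the step and 1.56 Å after the step. At the transition state Cu5-P3 stands at 2.18 Å; it is 2.27 Å before the step and 2.23 Å after the step. No length is given for C2-B4 at the transition state, where the method is less certain. After the step C2-B4 is 1.55 Å.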